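The step as drawn is `N/[CH:4]=[C:9](\O)[C:6](O)=[O:7]>>N[CH:4]1[O:7][C:6](O)=[C:9]1O`. The class of this step gathers steps that start from one molecule, drawn from a public data set and recomputed at one level, in each of which, as here, a carbon-oxygen bond forms, a carbon-carbon single bond becomes a double bond, a carbon-carbon double bond becomes a single bond and a carbon-oxygen double bond becomes a single bond. Of a structure only the changing bonds, and which of them have an atom in common, decide on membership; 8 non-hydrogen atoms is the largest member's size. The reactant is a carboxylic acid with a three-carbon chain. At one end of the chain stands C4, which bears an amino group and one hydrogen and is doubly bonded to C9. C9 bears a hydroxyl group and is singly bonded to C6, the acid carbon. C6 bears the hydroxyl group of the acid and is doubly bonded to the carbonyl oxygen O7. Along this chain, C4 and O7 stand three bonds apart and share no bond in the reactant. In the step, C4-O7 forms between these two ends. C9-C4 drops to a single bond, C6-C9 rises to a double bond, and C6-O7 drops to a single bond. New in the product is a four-membered ring closed through O7, in which C4 is a saturated carbon bearing the amino group, one hydrogen and the ring oxygen, while C6 and C9 are the two hydroxyl-bearing carbons of the ring's double bond. The two barriers told here count from the minimum at the reactant end of the path; in this class one molecule passes through the saddle point; all at B3LYP-D3(BJ)/def2-SVP in the gas phase, the geometries and harmonic frequencies too. Vibrations keep half a quantum each even at absolute zero: the zero-point energy; its change on the way to the saddle point goes into the barrier. For this step the calculation gives 55.6 kcal/mol in electronic energy and 54.9 kcal/mol with zero-point energy: its correction is -0.7 kcal/mol. 108 steps of the class are counted: their median correction is -0.9 kcal/mol, and four of five run from -1.6 kcal/mol to -0.3 kcal/mol; this step's correction lies inside that range. A margin of 0.7 kcal/mol around the electronic barrier less 0.9 kcal/mol took in at least four in five of these steps: keep it for a further step. Applied here the rule yields 54.7 kcal/mol, the calculation 54.9 kcal/mol; that leaves 0.2 kcal/mol, which is inside the margin.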